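`CC(C)/[C:8](=[C:1](\C)[O:7][C:5](C)=O)[C:9](C(F)(F)F)=[O:6]`

The bond to be made is O6-C5 and the bond to be broken is O7-C5 in the reaction `CC(C)/[C:8](=[C:1](\C)[O:7][C:5](C)=O)[C:9](C(F)(F)F)=[O:6]>>CC(C)/[C:8]([C:1](C)=[O:7])=[C:9](\C(F)(F)F)[O:6][C:5](C)=O`. The step drawn here, read from left to right, is a 1,5-shift of an acyl group between the two oxygens of an enol ester of a 1,3-dicarbonyl compound. The reactant is a single neutral molecule, and no other reagent stands in the equation. Its carbon-carbon double bond joins C8 and C1. C1 bears a methyl group and O7, and O7 bears the acetyl carbon C5, which has a methyl group of its own and a doubly bonded oxygen. C8 bears an isopropyl group and C9. C9 is a ketone carbon: it bears a trifluoromethyl group and is doubly bonded to O6. The five atoms O7, C1, C8, C9 and O6 form an open chain with an oxygen at each end, and in the reactant C5 is attached at the O7 end alone. In this step O6-C5 forms and O7-C5 breaks, while C5 keeps its methyl group and its doubly bonded oxygen. Along the chain, C9-C8 rises to a double bond, C8-C1 drops to a single bond, C1-O7 rises to a double bond and O6-C9 drops to a single bond. No hydrogen changes its place, and reactant and product are isomers. New in the product is the enol ester at the other end of the chain: C9 now bears O6, which carries the acetyl group, beside the trifluoromethyl group, and its double bond runs to C8. C1, with its methyl group, is now a ketone carbon, and C8 bears that acetyl unit, the isopropyl group and C9. B3LYP-D3(BJ)/def2-SVP, gas phase, for energies, geometries and harmonic frequencies alike; in this class one molecule passes through the saddle point, and both barriers count from the reactant at its lowest located minimum. Added here is the change in zero-point energy, the energy that a molecule's vibrations keep even at absolute zero. In electronic energy 16.2 kcal/mol, with zero-point energy 15.7 kcal/mol: this reaction's correction comes to -0.5 kcal/mol. Over 213 counted reactions of the class: a median of -0.5 kcal/mol, -0.9 kcal/mol to -0.3 kcal/mol for four in five. A margin of 0.4 kcal/mol around the electronic barrier less 0.5 kcal/mol took in at least four in five of these reactions: keep it for a further reaction. Here: 15.7 kcal/mol with the median correction, 15.7 kcal/mol by the calculation: 0.0 kcal/mol apart, inside the margin.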